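`O=[N+]([O-])c1cccc([C:6](/[CH:7]=[CH:3]\[CH3:9])=[O:8])c1`

We start with what sits around the reacting atoms. C6 is a carbonyl carbon bearing O8 and a benzene ring, and that ring carries a nitro group meta to C6. C6 is bonded to C7, C7 is double-bonded to C3, and C3 holds the methyl carbon C9, cis to the carbonyl group across that double bond. On the board we write `O=[N+]([O-])c1cccc([C:6](/[CH:7]=[CH:3]\[CH3:9])=[O:8])c1>>O=[N+]([O-])c1cccc(/[C:6](=[CH:7]/[CH:3]=[CH2:9])[OH:8])c1`.

H9 travels from the methyl group to the oxygen: the H9-C9 bond breaks and the H9-O8 bond forms. C9-C3 rises to a double bond, and so does C7-C6. C3-C7 drops to a single bond, and C6-O8 does too. As drawn, from left to right, this step is a [1,5] sigmatropic shift of hydrogen from a methyl group, cis to the carbonyl group, to the oxygen of an enone or enal, giving a dienol.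

Before any number, we ask what one would expect from these structures. The forecaster reasoned that a methyl hydrogen was not acidic (a mistake here, since an enone's γ hydrogens are enolisable, like a ketone's α hydrogens) and had to be pried off a saturated carbon. It reasoned that oxygen as the accepting end would help somewhat, since the new bond to it should be strong. The forecaster argued that the nitro group would pull density from the carbonyl and lower the barrier only modestly. For the product, the forecaster reasoned that an enol would lie above its carbonyl partner, and it judged that the extra conjugation of the dienol would pay back only part of that cost. The forecaster expected the electron-poor ring to do little for the enol.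

Now we turn to the height of the climb. Unless something else is named, an energy here is an electronic energy at ωB97M-V/def2-TZVP on geometries from B3LYP-D3(BJ)/def2-SVP in the gas phase and a barrier is counted from the reactant at its lowest located minimum. The calculation gives a 30.3 kcal/mol barrier at ωB97M-V/def2-TZVP//B3LYP-D3(BJ)/def2-SVP in the gas phase, in electronic energy, above the reactant at its lowest located minimum. The blind forecast of 33.0 kcal/mol for the barrier in electronic energy above the reactant at its lowest located minimum at ωB97M-V/def2-TZVP//B3LYP-D3(BJ)/def2-SVP in the gas phase came out 2.7 kcal/mol too high.

From where do we count? The minimum at the reactant end of the path is a starting point of its own. From that zero we get a 30.4 kcal/mol barrier at ωB97M-V/def2-TZVP//B3LYP-D3(BJ)/def2-SVP in the gas phase, in electronic energy, above the minimum at the reactant end of the path.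

Next we keep the geometries and change the level. On the geometries optimised at B3LYP-D3(BJ)/def2-SVP, the saddle point's and those of the minima on both sides, the barrier in electronic energy above the reactant at its lowest located minimum in the gas phase comes to 27.4 kcal/mol at B3LYP-D3(BJ)/def2-SVP, 31.1 kcal/mol at B3LYP-D3(BJ)/6-31G(d), 29.8 kcal/mol at M06-2X/6-311+G(d,p), 32.2 kcal/mol at M06-2X/6-31G(d) and 30.3 kcal/mol at ωB97M-V/def2-TZVP. We now hold three of these against the level that made the geometries, one at a time. Set against B3LYP-D3(BJ)/def2-SVP, B3LYP-D3(BJ)/6-31G(d)//B3LYP-D3(BJ)/def2-SVP raises the barrier, counted from the reactant at its lowest located minimum, by 3.7 kcal/mol; both barriers are in electronic energy in the gas phase. Set against B3LYP-D3(BJ)/def2-SVP, M06-2X/6-311+G(d,p)//B3LYP-D3(BJ)/def2-SVP raises the barrier, counted from the reactant at its lowest located minimum, by 2.4 kcal/mol; both barriers are in electronic energy in the gas phase. Set against B3LYP-D3(BJ)/def2-SVP, M06-2X/6-31G(d)//B3LYP-D3(BJ)/def2-SVP raises the barrier, counted from the reactant at its lowest located minimum, by 4.8 kcal/mol; both barriers are in electronic energy in the gas phase.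

Where does the step lead? We end at the dienol `C=C/C=C(\O)c1cccc([N+](=O)[O-])c1`. The path shows a 9.7 kcal/mol reaction energy at ωB97M-V/def2-TZVP//B3LYP-D3(BJ)/def2-SVP in the gas phase, in electronic energy, between the minima at the two ends of the path. The step has a 9.5 kcal/mol reaction energy at ωB97M-V/def2-TZVP//B3LYP-D3(BJ)/def2-SVP in the gas phase, in electronic energy, between the reactant and the product, each at its lowest located minimum. The path also shows a 9.8 kcal/mol reaction energy at B3LYP-D3(BJ)/def2-SVP in the gas phase, in electronic energy, between the minima at the two ends of the path. The blind forecast of 8.0 kcal/mol for the reaction energy in electronic energy between the reactant and the product, each at its lowest located minimum at ωB97M-V/def2-TZVP//B3LYP-D3(BJ)/def2-SVP in the gas phase came out 1.5 kcal/mol too low, which counts as a hit.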